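Student: Given `O=C1CC[N+:4](=[CH2:7])[N-:5]1.COB(OC)[CH:2]=[CH2:8]>>COB(OC)[C@H:2]1[CH2:7][N:4]2CCC(=O)[N:5]2[CH2:8]1`, how far does the barrier of this step depend on the kind of calculation behind it, and what do I allow for on the next step of its class?

Tutor: Two bonds form, C7-C2 and N5-C8, while C7-N4 drops to a single bond and C2-C8 drops to a single bond. The step drawn here, read from left to right, is a 1,3-dipolar cycloaddition of an azomethine imine to an alkene. The azomethine imine, `[CH2:7]=[N+:4]1CCC(=O)[N-:5]1`, is a five-membered ring with N4 and N5 side by side; a carbonyl carbon sits on N5, and two methylene groups lead from that carbon back to N4. N4 bears the formal positive charge and a double bond to the methylene carbon C7, and N5 bears the formal negative charge. The alkene, `[CH2:8]=[CH:2]B(OC)OC`, carries a dimethoxyboryl group and a hydrogen on C2, and C8 is its terminal methylene carbon. The product, `COB(OC)[C@H:2]1[CH2:7][N:4]2CCC(=O)[N:5]2[CH2:8]1`, has a new five-membered ring of N4, C7, C2, C8 and N5, fused to the old ring through the bond between the two nitrogens. Both nitrogens are now neutral, and C2, a stereocentre as drawn, bears the boron, a hydrogen, C7 and C8.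

The geometries come from B3LYP-D3(BJ)/def2-SVP; the barriers, electronic energies in the gas phase, count from the separated molecules. The transition state computed for this step is the exo one. 7.2 kcal/mol at M06-2X/def2-TZVP, 6.5 kcal/mol at ωB97M-V/def2-TZVP: this step's barrier moves by -0.7 kcal/mol between the two. Among the 97 steps of its class computed alike the median move is -0.2 kcal/mol; between -0.7 kcal/mol and +0.1 kcal/mol lie eight of ten: this step lies at the lower edge of that span. Between M06-2X/def2-TZVP and ωB97M-V/def2-TZVP the class's median move is small, -0.2 kcal/mol: on a next step of this class computed alike it is the allowance that counts: 0.5 kcal/mol around the barrier at M06-2X/def2-TZVP with the median added, as in eight of ten or more of these steps. Taken as it is, this step's barrier at M06-2X/def2-TZVP misses the one at ωB97M-V/def2-TZVP by 0.7 kcal/mol; adding the median gives 7.0 kcal/mol and leaves 0.5 kcal/mol: within the allowance. The 97 steps counted do not include this step.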